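Which groups sit on the reacting atoms in `O=[C:8]=[CH:3]Br.FC(F)[CH:6]=[O:5]>>O=[C:8]1[C@H:3](Br)[C@H:6](C(F)F)[O:5]1`?

As drawn, from left to right, this step is a [2+2] cycloaddition of a ketene with a carbonyl compound to a beta-lactone.

The ketene is bromoketene: C3 carries a bromine and a hydrogen, and C8, double-bonded to C3, also carries a doubly bonded oxygen. The carbonyl compound is difluoroacetaldehyde: C6 carries a hydrogen and a difluoromethyl group, and it is double-bonded to O5.

What is new on the product side? Two bonds form, C3-C6 and C8-O5, and they close a four-membered ring of C3, C6, O5 and C8.

What is gone? The two double bonds: C3-C8 drops to a single bond, and C6-O5 drops to a single bond.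

What does the product drawing add at the new ring? C3 and C6 are each drawn as a stereocentre.

Electronic energies in the gas phase are used throughout; each reaction energy is taken between the separate, relaxed molecules of the two sides; both levels are run on one set of geometries, from B3LYP-D3(BJ)/def2-SVP.

For this step the calculation gives a reaction energy of -37.9 kcal/mol at M06-2X/def2-TZVP and of -38.8 kcal/mol at ωB97M-V/def2-TZVP: a shift of -0.9 kcal/mol.

Within the class, over 383 counted steps, the same change of level shifts the reaction energy by -1.7 kcal/mol in the median, by -2.2 kcal/mol to -1.2 kcal/mol in eight of ten; among those counted, this step lies over that span.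

For a further step of this class, the reaction energy at ωB97M-V/def2-TZVP is estimated as the one at M06-2X/def2-TZVP less 1.7 kcal/mol, allowing 0.5 kcal/mol, that span's farthest reach from its median; it is the shift's spread that the margin measures: how near either level comes to the true value is another matter.

On this step: -37.9 kcal/mol less 1.7 kcal/mol gives -39.6 kcal/mol, against -38.8 kcal/mol at ωB97M-V/def2-TZVP; the difference, 0.8 kcal/mol, is outside the margin.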